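`N#C[C@@H:6]1C[N:3]1[CH3:8]`

H8-H6 has to form, while C8-H8 and C6-H6 have to break: these are the bonds at stake in `N#C[C@@H:6]1C[N:3]1[CH3:8]>>N#C[C:6]1=[N+:3]([CH2-:8])C1.[H][H]`. In this step a hydrogen-hydrogen bond forms, two carbon-hydrogen bonds break and a carbon-nitrogen single bond becomes a double bond; the steps of its class, steps that start from one molecule, taken from two public data sets and computed anew, all share this pattern of bonds between the same elements. For the class it counts which bonds change and which of them share an atom, nothing else in the molecule; no member has more than 7 non-hydrogen atoms.

What is the starting molecule? `[CH3:8][N:3]1C[C@H:6]1C#N` is an aziridine, a three-membered ring of N3, C6 and one methylene carbon that carries no label. N3 bears a methyl group, whose carbon is C8, and C8 holds H8 beside two further hydrogens. C6 bears H6 and the cyano group, and it is a stereocentre, drawn with one definite configuration.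

Where do the two departing hydrogens stand? One sits on the methyl carbon outside the ring and the other on a ring carbon. C8 and C6 are both bonded to N3, so H8 and H6 start on carbons with that one nitrogen between them.

What comes out? One product is dihydrogen, `[H][H]`, whose new bond is H8-H6. The other is `[CH2-:8][N+:3]1=[C:6](C#N)C1`, and what is new in it is a double bond between N3 and C6 inside the ring. N3 now bears a formal positive charge, C8 is a methylene end with a formal negative charge, and the stereocentre at C6 is gone.

Barriers from the minimum at the reactant end of the path, in electronic energy, in the gas phase, on geometries optimised at B3LYP-D3(BJ)/def2-SVP. 77.4 kcal/mol at B3LYP-D3(BJ)/def2-SVP, 87.8 kcal/mol at ωB97M-V/def2-TZVP: this step's barrier moves by +10.4 kcal/mol between the two. Over 49 steps of the class, computed alike, that change has a median of +8.4 kcal/mol; its middle eight tenths run from +6.3 kcal/mol to +10.4 kcal/mol: this step lies at the upper edge of that span. The barrier at ωB97M-V/def2-TZVP of a next step computed alike is estimated by its barrier at B3LYP-D3(BJ)/def2-SVP with the class's median added, give or take 2.1 kcal/mol: eight of ten or more of the counted steps lay inside. This step's own two misses: 10.4 kcal/mol with nothing added, 2.0 kcal/mol with the median added (85.8 kcal/mol against 87.8 kcal/mol); the second is within the allowance. This step belongs to the 49 steps counted.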